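Which bonds change when this molecule closes, and what should I allow for on its barrier?

Let us read the drawing together: `CC1(c2c(F)c(F)c(F)c(F)c2F)C[C:2](=[O+:3][O-:6])C1>>CC1(c2c(F)c(F)c(F)c(F)c2F)C[C:2]2(C1)[O:3][O:6]2`. The reacting carbon, C2, is a member of a four-membered carbon ring, and its two ring neighbours are methylene carbons, so C2 carries no hydrogen. Beyond those two ring bonds, C2 has one partner, O3, joined to it by a double bond. O3 bears a formal positive charge and has a single bond to O6, the terminal oxygen, which bears a formal negative charge. The ring carbon opposite C2 is quaternary: it holds a methyl group and a pentafluorophenyl group, a benzene ring with fluorine on all five free positions. Those two groups stand two bonds away from C2.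

As drawn, from left to right, this step is a closure of a carbonyl oxide to a dioxirane.

Now take the bonds in turn. The new bond is C2-O6, which forms between the carbon and the terminal oxygen. C2-O3 drops to a single bond. The product, `CC1(c2c(F)c(F)c(F)c(F)c2F)C[C:2]2(C1)[O:3][O:6]2`, has a new three-membered ring of one carbon and two oxygens, and this ring shares C2 with the four-membered ring. C2 now bears two oxygens and the two methylene carbons, and the formal charges are gone.

Both barriers are electronic energies in the gas phase, counted from the reactant at its lowest located minimum, on geometries from B3LYP-D3(BJ)/def2-SVP.

-2.6 kcal/mol: by so much this step's barrier moves from M06-2X/def2-TZVP, 19.0 kcal/mol, to ωB97M-V/def2-TZVP, 16.4 kcal/mol.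

The moves of 32 steps computed alike in its class have the median -2.5 kcal/mol; the middle eight tenths reach from -2.8 kcal/mol to -2.3 kcal/mol: this step lies inside that span.

For a next step computed alike expect the barrier at ωB97M-V/def2-TZVP within 0.3 kcal/mol of its barrier at M06-2X/def2-TZVP plus the class's median: eight of ten or more of the steps counted came within the allowance.

This step's own two misses: 2.6 kcal/mol with nothing added, 0.1 kcal/mol with the median added (16.5 kcal/mol against 16.4 kcal/mol); the second is within the allowance.

This step is one of the 32 steps counted.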